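Which bonds have to be made and broken in `COC(=O)[C:4]1=[CH:1][C@H:5]2[C@H](C(F)(F)C(F)(F)F)C[C@@H:8]1[O:6][C:7]2=O>>COC(=O)[C:4]1=[CH:8]C[C@@H](C(F)(F)C(F)(F)F)[CH:5]=[CH:1]1.O=[C:7]=[O:6]`?

The step drawn here, read from left to right, is a retro-Diels-Alder loss of carbon dioxide from the bicyclic adduct of a 2-pyrone and an alkene.

Two bonds break, C5-C7 and C8-O6. No bond joins two atoms that stand apart in the reactant, and the remaining changes lie between atoms that are already bonded.

What is the reactant? It is a bicycle with C5 and C8 as its bridgeheads. Three bridges of two atoms each link them. One runs through C1 and C4, which share a double bond. One runs through a methylene carbon and the carbon bearing the pentafluoroethyl group. The third runs through C7 and O6, and C7 also bears a carbonyl oxygen.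

What becomes of the third bridge? Both of its ends are cut, and it leaves as carbon dioxide, where O6-C7 rises to a double bond.

What is left behind? The six-membered carbon ring remains as a cyclohexadiene. C1-C4 drops to a single bond, while C5-C1 and C4-C8 each rise to a double bond.

What sits at the reacting atoms? C4 carries the methyl ester group, and C1, C5 and C8 each carry one hydrogen. The ring neighbour of C5 bears the pentafluoroethyl group, and the ring neighbour of C8 is the methylene carbon.

Nothing was optimised in a solvent model: the gas-phase geometries are kept, and the energy in such a model is computed on them as they are; all barriers rest on electronic energies from B3LYP-D3(BJ)/def2-SVP; as its zero a barrier has the reactant at its lowest located minimum.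

This step's barrier stands at 32.7 kcal/mol in the gas phase and at 31.8 kcal/mol in a conductor-like polarizable continuum model of acetonitrile, and the shift is -0.9 kcal/mol.

Looking at all 400 counted steps of this class, the median shift of the barrier is -1.8 kcal/mol; eight of ten lie between -2.4 kcal/mol and -0.8 kcal/mol; this step, itself counted, lies within that span.

As for a further step of this class, the barrier in the gas phase less 1.8 kcal/mol serves as the estimate of the one in the conductor-like model of acetonitrile, plus or minus 1.0 kcal/mol (so far does the span reach from its median); the margin is as wide as the shift scatters in the class and says nothing of a model's accuracy; the margin of this class is larger than half of its median shift (1.0 kcal/mol against 1.8 kcal/mol): in eight of ten counted steps the barrier shifts the same way, by -2.4 kcal/mol at one end and -0.8 kcal/mol at the other.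

Worked through for this step, 32.7 kcal/mol less 1.8 kcal/mol equals 30.9 kcal/mol, beside 31.8 kcal/mol computed in the conductor-like model of acetonitrile; the two lie 0.9 kcal/mol apart, inside the margin; with nothing taken off the gap would be the same, 0.9 kcal/mol.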